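The question: for the step `CC(=O)[N-:2]/[N+:9](C)=[N:6]/C.CC[C:8]#[C:7]C>>CC[C:8]1=[C:7](C)[N:6](C)[N:9](C)[N:2]1C(C)=O`, how high is the barrier, how long are the two forming bonds at the transition state, and where on the path does that transition state stand?

The forecaster pictured the chain of three nitrogens as an allyl-type dipole, with N2 and N6 as its ends and the cationic N9 between them. As drawn, from left to right, this step is a 1,3-dipolar cycloaddition of an azimine to an alkyne. Partner A is `C/[N:6]=[N+:9](\C)[N-:2]C(C)=O`, which bears N2, N6 and N9, and partner B is `C[C:7]#[C:8]CC`, which bears C7 and C8. As drawn, N6-C7 and N2-C8 are the two bonds that form, and the product is a ring of five atoms, N2, N9, N6, C7 and C8, with the acetyl group on N2, a methyl group on each of N6, N9 and C7, and an ethyl group on C8.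

The forecaster reasoned that the acetyl group on N2 would pull electron density out of that end of the dipole and lower the acceptor orbital of partner A. It expected partner B to act as the donor and to feed that orbital. The forecaster thought that this orbital would be concentrated at N2, so N2-C8 should be the more advanced of the two forming bonds, while N6-C7 should lag. It guessed N2-C8 to be the shorter bond at the transition state and N6-C7 the longer one. The forecaster judged partner A to be a rather reactive dipole. It expected partner B to be a sluggish partner that would pay a bending penalty on the way to the transition state. The forecaster reasoned that a balance of these two would set the barrier. The forecaster assumed that the step would release energy, and it concluded that the transition state should sit in the centre of the path.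

The geometry of the saddle point comes first. The optimised structure has N6-C7 at 2.19 Å at the transition state. The forecast of 2.32 Å for N6-C7 was 0.13 Å too long, which counts as a hit. The other forming bond stands as N2-C8 at 2.21 Å. The forecast of 2.15 Å for N2-C8 was 0.06 Å too short, which counts as a hit. For comparison, the finished ring has N6-C7 at 1.42 Å at the product end of the path and N2-C8 at 1.45 Å.

How far have the bonds come at this point? By bond order is meant the Wiberg bond order in the IAO basis, by charge the IAO charge, at B3LYP-D3(BJ)/def2-SVP. The two new bonds carry a bond order of 0.32 for N6-C7 at the transition state and a bond order of 0.28 for N2-C8. N6-C7 has covered 30% of the way to its product bond order, and N2-C8 has covered 28% of the way to its product bond order. The two forming bonds have made 29% of their change in bond order on average, and the calculation assigns a synchronicity of 0.98 at the transition state. The bonds already present in the two partners stand at a bond order of 1.33 for N6-N9 at the transition state, a bond order of 1.24 for N9-N2 and a bond order of 2.42 for C7-C8. Along the path the bonds change in one stage, and along the path N6-C7 and N2-C8 change together. At the transition state, N6-C7 and N2-C8 are about equally far along. On the place of the saddle point along the path, the blind forecast that the transition state would be central does not hold: the saddle point is early.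

Next comes the electron count between the partners. Partner A has taken up 0.04 e of charge at the transition state, and partner B has given up 0.04 e of charge at the transition state. At the nitrogen ends of the chain, the calculation has -0.28 e on N6 at the reactant end of the path and -0.22 e on N6 at the transition state. The acylated end carries -0.32 e on N2 at the reactant end of the path and -0.27 e on N2 at the transition state. The frontier orbitals of the two partners can be paired in two ways. The gap from the HOMO of partner B to the LUMO of partner A at B3LYP-D3(BJ)/def2-SVP, 5.0 eV, is smaller than the gap from the HOMO of partner A to the LUMO of partner B at B3LYP-D3(BJ)/def2-SVP, 7.6 eV.

Now to the energies, where energies are given in electronic energy at ωB97M-V/def2-TZVP//B3LYP-D3(BJ)/def2-SVP in the gas phase, unless something else is named, and a barrier is counted from the separated molecules. Reaching the saddle point costs each partner something. The electronic distortion energy of partner A at B3LYP-D3(BJ)/def2-SVP in the gas phase, 12.2 kcal/mol, and that of partner B, 11.8 kcal/mol, are about the same. Against this cost stands an electronic interaction energy of -17.4 kcal/mol between the two distorted partners at the transition state at B3LYP-D3(BJ)/def2-SVP in the gas phase. Over the whole step, from the two partners to the five-membered ring, the calculation arrives at a -65.3 kcal/mol reaction energy in electronic energy between the separate, relaxed molecules of the two sides at ωB97M-V/def2-TZVP//B3LYP-D3(BJ)/def2-SVP in the gas phase.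

That leaves the climb itself. A first figure for it is a 6.5 kcal/mol barrier in electronic energy above the separated molecules at B3LYP-D3(BJ)/def2-SVP in the gas phase. The figure that answers the question is a 12.9 kcal/mol barrier in electronic energy above the separated molecules at ωB97M-V/def2-TZVP//B3LYP-D3(BJ)/def2-SVP in the gas phase. The blind forecast of 18.0 kcal/mol for the barrier in electronic energy above the separated molecules at ωB97M-V/def2-TZVP//B3LYP-D3(BJ)/def2-SVP in the gas phase was 5.1 kcal/mol too high.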